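`C[Si:3](C)(C)[N:5]1CCC[C:7]1=[O:1]`

The structures as drawn already say much about this case. Both reactants carry a trimethylsilyl group on the ring nitrogen N5, and N5 is bonded to the carbonyl carbon C7, which holds the oxygen O1: `C[Si:3](C)(C)[N:5]1CCC[C:7]1=[O:1]` for the hydrogen member and `C[Si:3](C)(C)[N:5]1CC[C@H](CC#N)[C:7]1=[O:1]` for the cyanomethyl member. The ring of each reactant has five atoms. The step in the hydrogen member is `C[Si:3](C)(C)[N:5]1CCC[C:7]1=[O:1]>>C[Si:3](C)(C)[O:1][C:7]1=[N:5]CCC1`, and the cyanomethyl member carries the same labels through its own step. Read from the drawings, Si3-O1 forms and Si3-N5 breaks, while N5-C7 rises to a double bond and C7-O1 drops to a single bond.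

The two members differ at one place. In the cyanomethyl member, a cyanomethyl group replaces one hydrogen on the ring carbon bonded to C7. That ring carbon gains and loses no bond in the step. It stands next to C7, whose bonds to N5 and O1 change order, and two bonds from each of N5 and O1. What, then, does a group at this position do to the barrier? Does it alter the way the silicon passes from nitrogen to oxygen, or the energy at which the step ends?

Energies are given in electronic energy at ωB97M-V/def2-TZVP//B3LYP-D3(BJ)/def2-SVP in the gas phase, unless something else is named, and a barrier is counted from the reactant at its lowest located minimum. In the calculation, from the hydrogen member to the cyanomethyl member the barrier in electronic energy above the reactant at its lowest located minimum at ωB97M-V/def2-TZVP//B3LYP-D3(BJ)/def2-SVP in the gas phase goes up by 1.2 kcal/mol, from 24.2 kcal/mol to 25.4 kcal/mol.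

Now the transition state of each member. By bond order is meant the Wiberg bond order in the IAO basis, by charge the IAO charge, at B3LYP-D3(BJ)/def2-SVP. The new group stands next to C7, whereas the two bonds of the silicon end at N5 and O1. How far has Si3-N5 come in each member, and how far Si3-O1? What charge sits on Si3, on N5 and on O1, and how evenly do the bonds change? Set side by side, the two members are about the same in the mean share of their change in bond order that the two forming and breaking bonds have made, the charge on Si3, the charge on N5, the charge on O1 and the synchronicity, all at the transition state. Placed on the path between reactant and product, the transition state is central in both members.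

Where does the step end? Each product carries the silicon on O1 and a double bond between N5 and C7. Computed for the two ends of the step, the reaction energy in electronic energy between the separate, relaxed molecules of the two sides at ωB97M-V/def2-TZVP//B3LYP-D3(BJ)/def2-SVP in the gas phase for the hydrogen member, 4.3 kcal/mol, and that for the cyanomethyl member, 4.1 kcal/mol, are about the same.

The same pair of barriers can also be read at the level of the optimised structures: the barrier in electronic energy above the reactant at its lowest located minimum at B3LYP-D3(BJ)/def2-SVP in the gas phase for the hydrogen member, 27.6 kcal/mol, is lower than that for the cyanomethyl member, 28.9 kcal/mol.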